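`O=c1o[cH:6][cH:7][cH:5][c:1]1F.O=[N+]([O-])c1ccc([C:9]#[CH:8])cc1>>O=C1O[C@@H:6]2[CH:7]=[CH:5][C@@:1]1(F)[C:9](c1ccc([N+](=O)[O-])cc1)=[CH:8]2`

`O=c1o[cH:6][cH:7][cH:5][c:1]1F.CC(C)(C)[C:9]#[CH:8]>>CC(C)(C)[C:9]1=[CH:8][C@@H:6]2OC(=O)[C@@:1]1(F)[CH:5]=[CH:7]2`

Each of the two reactions drawn here, read from left to right, is a Diels-Alder reaction of a 2-pyrone with an alkyne.

The 4-nitrophenyl member and the tert-butyl member share one pyrone, a six-membered ring of five carbons and one oxygen. The ring carries a carbonyl group at the carbon next to that oxygen, and fluorine on C1, the neighbour of the carbonyl carbon. Around the ring from C1 run C5, C7 and C6, and C6 is bonded to the ring oxygen. The partner in each member is a terminal alkyne, with hydrogen on C8 and the varied group on C9. In both members two bonds form, C1-C9 and C6-C8, and no bond breaks as drawn. C1-C5 drops to a single bond and C7-C6 drops to a single bond; C5-C7 rises to a double bond; C9-C8 drops to a double bond. The one group that is changed sits directly on C9, an atom that gains a bond: in the 4-nitrophenyl member it is a benzene ring with a nitro group at the position opposite the alkyne, and in the tert-butyl member a carbon bearing three methyl groups. Each product is a bridged bicycle with C1 and C6 as bridgeheads, joined by three two-atom bridges: the lactone unit of carbonyl carbon and ring oxygen, the C5 and C7 pair, and the C9 and C8 pair. Fluorine stays on C1, and the changed group stays on C9.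

At 1.0 kcal/mol or less a gap counts as too close to call; the geometries come from B3LYP-D3(BJ)/def2-SVP for both levels; the numbers compared are electronic energies in the gas phase; the zero of both barriers is the separated molecules.

At M06-2X/def2-TZVP one finds a barrier of 20.9 kcal/mol for the 4-nitrophenyl member and of 22.5 kcal/mol for the tert-butyl member; the gap is 1.6 kcal/mol, and the lower barrier is the 4-nitrophenyl member's.

The 4-nitrophenyl member's barrier stands at 20.6 kcal/mol and the tert-butyl member's at 22.1 kcal/mol at ωB97M-V/def2-TZVP; the gap is 1.5 kcal/mol, and the lower barrier is the 4-nitrophenyl member's.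

The change from M06-2X/def2-TZVP to ωB97M-V/def2-TZVP moves the 4-nitrophenyl member's barrier by -0.3 kcal/mol and the tert-butyl member's by -0.4 kcal/mol; with its sign, as the tert-butyl member's barrier less the 4-nitrophenyl member's, the gap reads +1.6 kcal/mol and then +1.5 kcal/mol: a move of 0.1 kcal/mol.

For the 533 pairs counted in this class, which 315 reactions make up, the median size of a barrier's move is 0.5 kcal/mol, that of a gap's move 0.3 kcal/mol; 0.6 kcal/mol or less holds for eight of ten gaps; among the 319 pairs with a called gap at M06-2X/def2-TZVP the order is the same at ωB97M-V/def2-TZVP for 273, the other way round for none and too close to call for 46; this pair is one of those counted.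

For a further pair of this class, the estimate of the gap at ωB97M-V/def2-TZVP is the gap at M06-2X/def2-TZVP, to within 0.6 kcal/mol in eight cases of ten; against a gap's 0.3 kcal/mol, a barrier's own median move is 0.5 kcal/mol: more, but not twice as much; the 0.6 kcal/mol comes from the spread of the gaps' moves and holds nothing of the error of either level.

For this pair the gap's move is 0.1 kcal/mol: within the 0.6 kcal/mol of eight in ten; the 4-nitrophenyl member has the lower barrier at M06-2X/def2-TZVP and at ωB97M-V/def2-TZVP alike: the order holds.

How often such an estimate holds was counted on some computed cases of the class; for further cases it may hold less often.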